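In `CC(=O)N[c:8]1o[cH:3][cH:1][cH:2]1.CC(=O)OC[CH:9]=[O:4]>>CC(=O)N[C@@:8]12O[C@@H:3]([CH:1]=[CH:2]1)[O:4][C@H:9]2COC(C)=O` we have two bonds to make, C8-C9 and C3-O4. Nothing breaks outright. C9-O4 drops to a single bond, C8-C2 drops to a single bond, C1-C3 drops to a single bond, and C2-C1 rises to a double bond. Let us read the partners off the board. C8 carries the amide nitrogen and is bonded to the ring oxygen of the five-membered ring, and C3 is the other carbon on that ring oxygen. C9 is the aldehyde carbon, O4 is its oxygen, and C9 carries the acetoxymethyl group. As drawn, from left to right, this step is a hetero-Diels-Alder reaction of a diene with a heterodienophile.

We have the saddle point and the minima on both sides as optimised structures from B3LYP-D3(BJ)/def2-SVP. At the saddle point the reacting atoms form a ring of six atoms, and the shape is endo, with acetoxymethyl as the reference group. Every other level we look at today is a single point on those optimised structures. So we have two questions on the board. How high is this saddle point above the two molecules? And how far does that number differ from level to level?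

Here the level is B3LYP-D3(BJ)/def2-SVP in the gas phase, energies are told in electronic energy and a barrier is measured from the separated molecules, save where something else is named. For the climb to the saddle point, the calculation gives an 18.2 kcal/mol barrier above the separated molecules, in electronic energy at B3LYP-D3(BJ)/def2-SVP in the gas phase. Between the two ends of the step we write down a reaction energy of 0.8 kcal/mol between the separate, relaxed molecules of the two sides, in electronic energy at B3LYP-D3(BJ)/def2-SVP in the gas phase.

Now we turn to the first of the single points. Next on the board comes a 22.1 kcal/mol barrier above the separated molecules, in electronic energy at M06-2X/6-311+G(d,p)//B3LYP-D3(BJ)/def2-SVP in the gas phase. Set against B3LYP-D3(BJ)/def2-SVP, M06-2X/6-311+G(d,p)//B3LYP-D3(BJ)/def2-SVP raises the barrier, counted from the separated molecules, by 3.9 kcal/mol; both barriers are in electronic energy in the gas phase. For the two ends of the step, we now write a reaction energy of -1.2 kcal/mol between the separate, relaxed molecules of the two sides, in electronic energy at M06-2X/6-311+G(d,p)//B3LYP-D3(BJ)/def2-SVP in the gas phase.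

That leaves one more single point for us to write up. Here the saddle point comes out with a 24.7 kcal/mol barrier above the separated molecules, in electronic energy at ωB97X-D/def2-TZVP//B3LYP-D3(BJ)/def2-SVP in the gas phase. For the two ends, we note a reaction energy of 1.9 kcal/mol between the separate, relaxed molecules of the two sides, in electronic energy at ωB97X-D/def2-TZVP//B3LYP-D3(BJ)/def2-SVP in the gas phase. Set against B3LYP-D3(BJ)/def2-SVP, ωB97X-D/def2-TZVP//B3LYP-D3(BJ)/def2-SVP raises the barrier, counted from the separated molecules, by 6.5 kcal/mol; both barriers are in electronic energy in the gas phase. Outside that comparison, ωB97M-V/def2-TZVP, which benchmarks usually find more accurate, gives this step a reaction energy of -2.3 kcal/mol on the same geometries. Whether the step is uphill or downhill therefore depends on the level.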